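`COc1ccc([C:8]2=[C:6](C)[CH2:1][S:5](=O)(=O)[CH2:4]2)cc1`

I start from the drawing. The ring has five members: C8, C6, C1, S5 and C4. S5 carries two oxygens and sits between the two methylene carbons, C1 and C4. C6 carries a methyl group, C8 carries the methoxyphenyl ring, and these two carbons share the ring double bond. Every reacting atom is in that ring, and the methyl and aryl groups stand on the two carbons furthest from sulfur.

Drawn out, the step is `COc1ccc([C:8]2=[C:6](C)[CH2:1][S:5](=O)(=O)[CH2:4]2)cc1>>COc1ccc([C:8]([C:6](C)=[CH2:1])=[CH2:4])cc1.O=[S:5]=O`.

As drawn, from left to right, this step is a cheletropic loss of sulfur dioxide from a 3-sulfolene to a diene.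

Reading across the arrow, C1-S5 and C4-S5 break, and S5 goes off with its two oxygens. C1-C6 rises to a double bond, C8-C4 rises to a double bond, and C6-C8 drops to a single bond. The aryl group and the methyl group stay on their carbons.

The calculation located the saddle point and the minima on both sides at B3LYP-D3(BJ)/def2-SVP. The levels M06-2X/def2-TZVP and PBE0-D3(BJ)/def2-TZVP are single points on those same structures. What does each level charge for this one saddle point, and how far apart do the numbers lie? Does the energy between the two sides also differ from level to level?

The level is B3LYP-D3(BJ)/def2-SVP in the gas phase and the energies are given in electronic energy, unless something else is named; a barrier is counted from the reactant at its lowest located minimum. The geometry's own level gives the step a barrier of 20.7 kcal/mol in electronic energy above the reactant at its lowest located minimum at B3LYP-D3(BJ)/def2-SVP in the gas phase. The first single point comes to a barrier of 33.6 kcal/mol in electronic energy above the reactant at its lowest located minimum at M06-2X/def2-TZVP//B3LYP-D3(BJ)/def2-SVP in the gas phase. The second single point comes to a barrier of 34.4 kcal/mol in electronic energy above the reactant at its lowest located minimum at PBE0-D3(BJ)/def2-TZVP//B3LYP-D3(BJ)/def2-SVP in the gas phase.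

Now the two ends of the step, the ring on one side and the diene with sulfur dioxide on the other. The geometry's own level gives a reaction energy of 11.0 kcal/mol in electronic energy between the separate, relaxed molecules of the two sides at B3LYP-D3(BJ)/def2-SVP in the gas phase. The first single point gives a reaction energy of 19.3 kcal/mol in electronic energy between the separate, relaxed molecules of the two sides at M06-2X/def2-TZVP//B3LYP-D3(BJ)/def2-SVP in the gas phase. The second gives a reaction energy of 28.5 kcal/mol in electronic energy between the separate, relaxed molecules of the two sides at PBE0-D3(BJ)/def2-TZVP//B3LYP-D3(BJ)/def2-SVP in the gas phase.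

Back to the barrier, to see the distance between the levels directly. Set against B3LYP-D3(BJ)/def2-SVP, M06-2X/def2-TZVP//B3LYP-D3(BJ)/def2-SVP raises the barrier, counted from the reactant at its lowest located minimum, by 12.9 kcal/mol, both in electronic energy in the gas phase. In the same way, set against B3LYP-D3(BJ)/def2-SVP, PBE0-D3(BJ)/def2-TZVP//B3LYP-D3(BJ)/def2-SVP raises the barrier, counted from the reactant at its lowest located minimum, by 13.7 kcal/mol, both in electronic energy in the gas phase.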